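`COC(=O)[C:9](C(C)=O)=[N+:7]=[N-:1].C/[CH:4]=[CH:3]\[N+](=O)[O-]`

Two carbonyl groups sit on the carbon that reacts on the diazo side: C9 carries a methyl ester and an acetyl group, each joined through its carbonyl carbon, and it bears no hydrogen. Next to C9 stands N7, and at the end of the chain stands N1. On the alkene side, C3 carries the nitro group and one hydrogen, and C4 carries a methyl group and one hydrogen. The reaction as drawn is `COC(=O)[C:9](C(C)=O)=[N+:7]=[N-:1].C/[CH:4]=[CH:3]\[N+](=O)[O-]>>COC(=O)[C@:9]1(C(C)=O)[N:7]=[N:1][C@@H:4](C)[C@H:3]1[N+](=O)[O-]`.

The step drawn here, read from left to right, is a 1,3-dipolar cycloaddition of a diazo compound to an alkene.

Two bonds form: C9-C3 joins the carbon with the two carbonyl groups to the carbon with the nitro group, and N1-C4 joins the end nitrogen to the carbon with the methyl group. In the drawings, C9-N7 drops to a single bond and C3-C4 drops to a single bond. The product holds a five-membered ring, in which the substituents of C9, C3 and C4 all stay where they stood. Going round the ring, C9 is bonded to N7, N7 to N1, N1 to C4, C4 to C3, and C3 to C9. What the drawings leave open is the energy of the step and the place of the transition state on the way.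

In what follows, the level is B3LYP-D3(BJ)/def2-SVP in the gas phase, the energies are given in electronic energy and a barrier is counted from the complex of the two partners, unless something else is named. Throughout, the charges are IAO charges and the bond orders are of Wiberg's kind, in the IAO basis.

The atoms to watch along the path are C9 and C3, and N1 and C4, the two pairs that the product joins. In the calculation, the point at 2% of the stretch of the path in which the bonds change has an electronic energy at B3LYP-D3(BJ)/def2-SVP in the gas phase of 13.4 kcal/mol above the complex of the two partners, with 2.70 Å for C9-C3 (bond order 0.04), 2.46 Å for N1-C4 (0.07).

How high does the path climb? The calculation finds a 29.7 kcal/mol barrier at B3LYP-D3(BJ)/def2-SVP in the gas phase, in electronic energy, above the complex of the two partners. Next to that figure stands a 31.1 kcal/mol barrier at ωB97M-V/def2-TZVP//B3LYP-D3(BJ)/def2-SVP in the gas phase, in electronic energy, above the complex of the two partners.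

Where does the transition state lie? Judged by how far the bond changes have come at the transition state, 44% on average (under 40% early, over 60% late), the transition state is central; the per cent of the stretch says where it lies on the way, which is another measure. The path runs in one stage.

Now the atoms of the ring matter again: C9 and C3, N1 and C4. On the computed path, the point at 98% of the stretch of the path in which the bonds change has an electronic energy at B3LYP-D3(BJ)/def2-SVP in the gas phase of 4.4 kcal/mol above the complex of the two partners, with 1.65 Å for C9-C3 (bond order 0.89), 1.52 Å for N1-C4 (0.95). The path goes on beyond the point at 98% of that stretch: the energy there is still 7.6 kcal/mol above the minimum at the product end of the path. The calculation gives a -3.2 kcal/mol reaction energy at B3LYP-D3(BJ)/def2-SVP in the gas phase, in electronic energy, between the minima at the two ends of the path. B3LYP-D3(BJ)/def2-SVP puts this step's reaction energy too high: on the same geometries ωB97M-V/def2-TZVP gives -12.1 kcal/mol.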